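In `Brc1ccc([CH2:6][OH:1])cc1.C1CC[C:8](=[O:3])C1>>Brc1ccc([CH:6]=[O:1])cc1.C1CC[CH:8]([OH:3])C1`, the bonds to be made are H6-C8 and H1-O3, and the bonds to be broken are H6-C6 and O1-H1. The step drawn here, read from left to right, is an uncatalysed transfer of two hydrogens from an alcohol to a carbonyl group.

The alcohol is a benzyl alcohol with a bromine atom at the para position of its benzene ring. Its reacting carbon, C6, is a methylene carbon: it carries the benzene ring, O1, H6 and one further hydrogen that stands among none of the changing bonds. O1 carries H1, the hydroxyl hydrogen. The carbonyl partner is cyclopentanone, a five-membered ring of carbon atoms. C8 is its carbonyl carbon, joined to two ring methylene carbons and bound to O3 by a double bond. O3 has no other neighbour. The two reactants are drawn as separate molecules, and no bond joins them on either side of the arrow.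

H6 starts on carbon and ends on carbon, passing from C6 to C8. H1 starts on oxygen and ends on oxygen, passing from O1 to O3. C6-O1 rises to a double bond, and C8-O3 drops to a single bond. The bromine atom and both rings carry no changed bond as drawn. The new aldehyde, para-bromobenzaldehyde, has C6 bearing the benzene ring, O1 and its one remaining hydrogen; the new alcohol, cyclopentanol, has the former H6 on C8 and the former H1 on O3.

The geometries come from B3LYP-D3(BJ)/def2-SVP; the barriers, electronic energies in the gas phase, count from the separated molecules. From B3LYP/def2-SVP to B3LYP-D3(BJ)/def2-SVP this step's barrier goes from 26.7 kcal/mol to 19.5 kcal/mol: by -7.2 kcal/mol. For that change the class's median is -4.9 kcal/mol over 38 steps computed alike; eight of ten lie between -7.0 kcal/mol and -4.0 kcal/mol; this step lies under the lower end of that span. A next step of this class computed alike: its barrier at B3LYP/def2-SVP plus the class's median, give or take 2.1 kcal/mol, is what to expect at B3LYP-D3(BJ)/def2-SVP: it held in eight of ten or more of these steps. For this step the sum did not come within the allowance: 21.8 kcal/mol, 2.3 kcal/mol from its barrier at B3LYP-D3(BJ)/def2-SVP. This step's barrier is better taken from ωB97M-V/def2-TZVP, which on the same geometries gives 28.9 kcal/mol.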